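Two structures enter this step, and the groups on and beside their reacting atoms can be read straight from the drawing: `FC(F)(F)c1ccc([C:7]([CH:10]=[C:3]=[O:5])=[O:9])cc1.C[C:8](C(F)(F)F)=[O:1]>>C[C@@:8]1(C(F)(F)F)[O:9][C:7](c2ccc(C(F)(F)F)cc2)=[CH:10][C:3](=[O:5])[O:1]1`. One reactant, `[O:5]=[C:3]=[CH:10][C:7](=[O:9])c1ccc(C(F)(F)F)cc1`, is a ketene: the terminal carbon C3 carries the oxygen O5, and the neighbouring carbon C10 carries one hydrogen and a ketone group. The carbon of that ketone group, C7, holds the oxygen O9 and a benzene ring, which has a trifluoromethyl group para to C7. The other reactant, `C[C:8](=[O:1])C(F)(F)F`, is a ketone as well: its carbonyl carbon C8 is double-bonded to O1 and bears a methyl group and a trifluoromethyl group. The product, `C[C@:8]1(C(F)(F)F)[O:1][C:3](=[O:5])[CH:10]=[C:7](c2ccc(C(F)(F)F)cc2)[O:9]1`, has a six-membered ring with two ring oxygens. Going round that ring from C8, one meets O9, C7, C10, C3 and O1, and then C8 again. Four of these atoms, O9, C7, C10 and C3, come as a chain from the ketene, and the other two, C8 and O1, come from the ketone. The new bonds O9-C8 and C3-O1 close the ring, so each end of the chain is bound to one atom of the ketone's carbonyl group. O5 stays outside the ring, as the oxygen of a carbonyl group on C3. C8 has three neighbours in the ketone and four in the product, namely the methyl group, the trifluoromethyl group, O9 and O1, and it is drawn with one configuration. The benzene ring stays on C7, which in the product is part of a carbon-carbon double bond to C10. What the drawing leaves open is how high the barrier of this step is.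

Energies are electronic, at B3LYP-D3(BJ)/def2-SVP; the barrier is counted from the complex of the two partners; each number in a solvent rests on single points at the gas-phase geometries and is set against the gas phase; 0.5 kcal/mol or less counts as about the same. For this step the calculation gives a barrier of 8.5 kcal/mol in the gas phase. The conductor-like model raises the barrier by 0.5 kcal/mol in acetonitrile and raises it by 0.3 kcal/mol in toluene: both count as about the same as in the gas phase. SMD raises the barrier by 0.2 kcal/mol in acetonitrile and raises it by 0.1 kcal/mol in toluene: both count as about the same as in the gas phase. Which of the two continuum models is used, the conductor-like one or SMD, moves the barrier by no more than 0.5 kcal/mol for either solvent. By charge is meant the IAO charge. The labelled atoms are the ketene atoms C3, O5 and C10, the ketone atoms C7 and O9 on the same reactant, and C8 and O1 of its partner; at them O9-C8 and C3-O1 form, C7-C10 rises to a double bond, and O9-C7, C10-C3 and C8-O1 drop to single bonds, while O5-C3 is drawn as a double bond on both sides. The labelled atoms bear about as much charge, whatever its sign, at the transition state as at the reactant end of the path. Take 100 steps computed alike whose labelled atoms bear about as much charge, signs aside, at the transition state: acetonitrile in the conductor-like model lowers the barrier in 46 of them, leaves it about the same in 36 and raises it in 18; this step is among the 36 with about the same barrier; in SMD acetonitrile leaves this step's barrier about the same.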